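A phenyl ring and a vinyl group both sit on one carbon of the reactant, and a methyl group stands at the other end of its chain: `C=C/[C:2](c1ccccc1)=[CH:1]\[CH:8]=[CH:4]/[CH3:5]>>C=C[C@@H:2](c1ccccc1)/[CH:1]=[CH:8]\[CH:4]=[CH2:5]`. As drawn, from left to right, this step is a [1,5]-sigmatropic hydrogen shift.

The carbon with the two groups is C2. It carries the phenyl ring and the vinyl group, its third link is a double bond to C1, and it bears no hydrogen. C1 bears one hydrogen and is joined by a single bond to C8. C8 also bears one hydrogen and is double-bonded to C4, which bears one hydrogen as well and holds the methyl carbon C5. The four carbons C2, C1, C8 and C4 make up a diene, with the phenyl ring and the vinyl group on C2 at one end and the methyl group on C4 at the other. C5 bears three hydrogens, and the one named H5 is the one that changes its partner. As drawn, the vinyl group and C8 stand on the same side of the double bond between C2 and C1, and C1 and C5 stand on the same side of the double bond between C8 and C4.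

One bond to hydrogen breaks and one forms: H5-C5 breaks and H5-C2 forms. No carbon-carbon link is made or lost in the step; between the carbons the bond orders change along the chain. C5-C4 rises to a double bond, C4-C8 drops to a single bond, C8-C1 rises to a double bond and C1-C2 drops to a single bond. The hydrogens on C1, C8 and C4 stay where they are.

The product `[CH2:5]=[CH:4]/[CH:8]=[CH:1]\[C@@H:2](C=C)c1ccccc1` has a new stereocentre at C2, which now bears the former H5 beside the phenyl ring, the vinyl group and the chain through C1. That chain holds a new double bond between C1 and C8, drawn with C2 and C4 on the same side, and ends in a new methylene group at C5.

Counted from the reactant at its lowest located minimum; in this class one molecule passes through the saddle point; all at B3LYP-D3(BJ)/def2-SVP, geometries and harmonic frequencies too, as an ideal gas at 298.15 K and 1 atm. Added here are the changes in zero-point energy and thermal enthalpy and the entropy term, which is minus the temperature times the change in entropy. In electronic energy 40.9 kcal/mol, in free energy 39.1 kcal/mol: this reaction's correction comes to -1.8 kcal/mol. 610 reactions counted for the class: a median correction of -1.9 kcal/mol, four in five between -2.9 kcal/mol and -1.1 kcal/mol; here it lies inside that range. For a further reaction of the class: its electronic barrier less 1.9 kcal/mol, margin 1.0 kcal/mol: enough in at least four of five counted reactions. Here: 40.9 kcal/mol less 1.9 kcal/mol leaves 39.0 kcal/mol, against 39.1 kcal/mol computed: 0.1 kcal/mol apart, inside the margin.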